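Which bonds change in the ring of six reacting atoms at the saddle point of the step `O[CH:9]=[O:2].CO[C:8](C)([CH3:3])[CH3:7]>>CO[C:8](C)=[CH2:7].O[CH:9]([OH:2])[CH3:3]`, and how is its barrier corrected? A class here gathers steps in which the same bonds change; in this step a carbon-carbon bond forms, a hydrogen-oxygen bond forms, a carbon-carbon bond breaks, a carbon-hydrogen bond breaks, a carbon-carbon single bond becomes a double bond and a carbon-oxygen double bond becomes a single bond; its fellow members are steps that start from two molecules, from a public data set, recomputed here. For the class it counts which bonds change and which of them share an atom, nothing else in the molecules; no member has more than 10 non-hydrogen atoms. That ring runs from C9 through O2, H7, C7, C8 and C3 back to C9. On one side stands formic acid: C9 carries a hydrogen, a hydroxyl group and the doubly bonded O2. On the other stands tert-butyl methyl ether, with C8 joined to the methoxy oxygen and to three methyl carbons, among them C3 and C7; H7 is one of the three hydrogens on C7. The methyl group C3 changes partners: C3-C8 breaks and C9-C3 forms. H7 changes partners as well: H7-C7 breaks and O2-H7 forms. C8-C7 rises to a double bond, and C9-O2 drops to a single bond. One product is an enol ether, with C8 now bearing the methoxy group, the remaining methyl group and the methylene end C7. The other is a geminal diol, with C9 now bearing the methyl group C3, its hydrogen and two hydroxyl groups, one of them O2 with the former H7. One level throughout, B3LYP-D3(BJ)/def2-SVP, gas phase, geometries and harmonic frequencies included; in this class two molecules meet at the saddle point; each barrier is taken from the separated molecules. Zero-point energy is what a molecule's vibrations keep at absolute zero; a barrier takes in its change from starting point to saddle point. A correction of -1.6 kcal/mol leads from this step's barrier of 84.2 kcal/mol in electronic energy to 82.6 kcal/mol with zero-point energy. 48 steps counted for the class: a median correction of -2.1 kcal/mol, four in five between -3.6 kcal/mol and -0.9 kcal/mol; this step's correction lies inside that range. A margin of 1.5 kcal/mol around the electronic barrier less 2.1 kcal/mol took in at least four in five of these steps: keep it for a further step. Here: 84.2 kcal/mol less 2.1 kcal/mol leaves 82.1 kcal/mol, against 82.6 kcal/mol computed: 0.5 kcal/mol apart, inside the margin. On the same geometries the more reliable ωB97M-V/def2-TZVP gives this step an electronic barrier of 94.1 kcal/mol.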